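`N#C[C:4]#[N+:10][O-:6].O=C1C=C(F)C(=O)[CH:8]=[CH:2]1`
`N#C[C:4]#[N+:10][O-:6].O=C1C=CC(=O)[CH:9]=[C:7]1F`

Start with what sits around the reacting atoms. The dipole `N#C[C:4]#[N+:10][O-:6]` carries a cyano group on C4, which is triply bonded to N10, and N10 bears the oxide oxygen O6. The quinone `O=C1C=CC(=O)C(F)=C1` is a six-membered ring with two carbonyl groups and two ring double bonds between them. One double bond, C2-C8, has a hydrogen on each carbon; written with those labels the quinone is `O=C1C=C(F)C(=O)[CH:8]=[CH:2]1`. The other, C7-C9, has fluorine on C7 and hydrogen on C9, as in `O=C1C=CC(=O)[CH:9]=[C:7]1F`. C8 and C7 both sit next to the same carbonyl carbon.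

That gives four ways to close the new ring. In path 4 the bonds C4-C9 and O6-C7 form, which puts oxygen on the fluorine-bearing carbon: `N#C[C:4]1=[N:10][O:6][C@:7]2(F)C(=O)C=CC(=O)[C@H:9]12`. In path 2 the bonds C4-C8 and O6-C2 form, giving `N#C[C:4]1=[N:10][O:6][C@@H:2]2C(=O)C=C(F)C(=O)[C@H:8]12`. In path 1 the dipole lies the other way round on the same double bond, and C4-C2 and O6-C8 form, giving `N#C[C:4]1=[N:10][O:6][C@@H:8]2C(=O)C(F)=CC(=O)[C@H:2]12`. In path 3 C4-C7 and O6-C9 form, and the fluorine ends up on the carbon joined to C4: `N#CC1=NO[C@H]2C(=O)C=CC(=O)[C@@]12F`.

From the structures alone, the forecaster reasoned that access and the pairing of the dipole's carbon end with the more electrophilic alkene carbon would decide the barriers, though that pairing is probably mistaken, since the nucleophilic end of a nitrile oxide is the oxygen. It reasoned that fluorine on C7 would get in the way and would polarise that double bond unevenly, so both additions there should lie above both additions to C2-C8. The forecaster judged the carbonyl beside the fluorinated carbon to be the stronger acceptor and mistakenly took it to make C8, rather than the β carbon C2, the more electrophilic; on that reasoning C8 should take C4, and path 2 was expected just below path 1. On the fluorinated bond the forecaster thought that oxygen would go comfortably onto C7, whereas building a quaternary fluorinated carbon next to C4 should be the most demanding, with path 3 expected above path 4.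

One convention before any figure: unless something else is named, an energy here is an electronic energy at ωB97M-V/def2-TZVP on geometries from B3LYP-D3(BJ)/def2-SVP in the gas phase, and a barrier is counted from the separated molecules. On the ranking, the blind forecast that the barriers would rise in the order path 2, path 1, path 4 and path 3 holds as far as the calculation tells them apart: in rising order of the barrier in electronic energy above the separated molecules at ωB97M-V/def2-TZVP//B3LYP-D3(BJ)/def2-SVP in the gas phase: path 1, 12.8 kcal/mol, and path 2, 13.1 kcal/mol, and path 4, 13.5 kcal/mol, about the same; path 3, 17.2 kcal/mol.

For the two orientations on C2-C8, the barrier in electronic energy above the separated molecules at ωB97M-V/def2-TZVP//B3LYP-D3(BJ)/def2-SVP in the gas phase of path 2 and that of path 1 lie 0.3 kcal/mol apart, which counts as about the same. On the choice between them, path 1 and path 2 lie too close to name a winner. Across the fluorinated bond, the barrier in electronic energy above the separated molecules at ωB97M-V/def2-TZVP//B3LYP-D3(BJ)/def2-SVP in the gas phase of path 3 lies 4.4 kcal/mol above that of path 1.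

What do the transition states look like? Each has its reacting atoms in a ring of five. For what follows, the bond orders are of Wiberg's kind, in the IAO basis and the charges are IAO charges, at B3LYP-D3(BJ)/def2-SVP. As to position, the transition state is early in all four paths. The evenness of the two new bonds comes out as follows, in rising order of the synchronicity at the transition state: path 4, 0.76; path 1, 0.85, and path 3, 0.88, and path 2, 0.89, about the same. The charges set the fluorinated carbon apart: the calculation finds 0.30 e on C7 at the transition state of path 4 and -0.23 e on C9. In the other orientation on that bond there is 0.24 e on C7 at the transition state of path 3 and -0.17 e on C9. The unfluorinated carbons carry -0.19 e on C8 at the transition state of path 2 and -0.13 e on C2.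

Finally the products, in rising order of the reaction energy in electronic energy between the separate, relaxed molecules of the two sides at ωB97M-V/def2-TZVP//B3LYP-D3(BJ)/def2-SVP in the gas phase: path 4, -46.7 kcal/mol; path 1, -40.9 kcal/mol, and path 2, -40.6 kcal/mol, about the same; path 3, -37.1 kcal/mol.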